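`O=[C:9]1CC[N:4]1[CH3:2]>>O=[C:9]1CC[NH+:4]1[CH2-:2]` Which atom of the methyl group on the ring nitrogen, the carbon or the migrating hydrogen, changes its charge most toward the negative side on the way to the transition state? As drawn, the reactant `O=[C:9]1CC[N:4]1[CH3:2]` is a four-membered cyclic amide with a methyl group on nitrogen, and the product `O=[C:9]1CC[NH+:4]1[CH2-:2]` holds a protonated ring nitrogen next to a carbanionic methylene group. One hydrogen changes its partner: N4-H2 forms and C2-H2 breaks.

The IAO charges on the named atoms, at B3LYP-D3(BJ)/def2-SVP, in e, each at the reactant end of the path, at the transition state and at the product end: C2 -0.29, -0.61, -0.59; H2 0.13, 0.34, 0.28; N4 -0.19, -0.20, -0.10; C9 0.42, 0.44, 0.41. C2 is the methyl carbon, bonded to the ring nitrogen and drawn with a negative formal charge in the product; in the calculation, the largest shift toward negative charge among the named atoms on the way to the transition state is C2's: 0.32 e. H2 is the hydrogen that leaves this carbon for the neighbouring nitrogen, and here the largest shift toward positive charge among the named atoms on the way to the transition state is H2's: 0.21 e.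

Again reactant end, transition state, product end of the path: the Wiberg orders (IAO basis, at B3LYP-D3(BJ)/def2-SVP) of the bonds that change: N4-H2 0.01, 0.66, 0.88; C2-H2 0.95, 0.19, 0.01; N4-C9 1.18, 0.94, 0.84. N4-H2 and C2-H2 share the migrating hydrogen, and the methyl carbon and the ring nitrogen at their other ends are themselves bonded in the drawing. For these two bonds the computed orders show that none of the bonds that form or break is clearly ahead at the transition state: each has gone through 76% to 81% of its change in bond order. Over the bonds that form or break (N4-H2 and C2-H2), and not over those that only change their order, the synchronicity at the transition state comes to 0.97; at 1 all of them would have gone through the same share of their change in bond order. Reactant end of the path, transition state, product end: in that order, the sum of the Wiberg orders of the changing bonds that end at one atom: H2 (N4-H2 and C2-H2): 0.96, 0.85, 0.89, the transition state's neither the lowest nor the highest of the three by as much as 0.10. For the passage of H2 from the methyl carbon to the ring nitrogen the calculation gives a barrier of 95.3 kcal/mol in electronic energy above the minimum at the reactant end of the path at ωB97M-V/def2-TZVP//B3LYP-D3(BJ)/def2-SVP in the gas phase.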